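I start from the drawing. The ring in `O=[C:7]1[CH:6]=[C:9](C(F)(F)F)[C@@H:3]1c1cccnc1` has four atoms. C7 carries the carbonyl oxygen. C6 carries one hydrogen and a double bond to C9. C9 carries the trifluoromethyl group. C3 sits between C9 and C7, and it carries a hydrogen and the pyridyl ring. The bond to be cut therefore has the pyridyl carbon at one end and the carbonyl carbon at the other.

Now I commit to the bond changes. C7-C3 breaks. The ring opens. C7-C6 rises to a double bond. That makes the ketene. C9-C3 rises to a double bond. C6-C9 drops to a single bond.

Both paths change these same bonds. I write them out. The Z-alkene path runs `O=[C:7]1[CH:6]=[C:9](C(F)(F)F)[C@@H:3]1c1cccnc1>>O=[C:7]=[CH:6]/[C:9](C(F)(F)F)=[CH:3]/c1cccnc1`. The E-alkene path runs `O=[C:7]1[CH:6]=[C:9](C(F)(F)F)[C@@H:3]1c1cccnc1>>O=[C:7]=[CH:6]/[C:9](C(F)(F)F)=[CH:3]\c1cccnc1`. The drawn products differ at the new double bond between C9 and C3.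

What could be said from the structures alone? The forecaster reasoned that the two paths would differ only in the sense of rotation at C3. It pictured the pyridyl ring turning outward on the way to the Z-alkene and inward on the way to the E-alkene. The forecaster argued that an inward ring would have to sweep past the developing ketene end and, mistakenly, past the hydrogen on C6, which in fact points away from C3. An outward ring would move into open space. The forecaster thought that the electron-poor pyridyl ring would temper this preference somewhat. The forecaster judged that the trifluoromethyl group on C9 should not overturn it. The forecaster expected that the Z-alkene path would have the lower barrier, and it guessed a size for the gap.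

The level is ωB97M-V/def2-TZVP//B3LYP-D3(BJ)/def2-SVP in the gas phase and the energies are given in electronic energy, unless something else is named; a barrier is counted from the reactant at its lowest located minimum. The blind forecast that the Z-alkene path would have the lower barrier holds: the barrier in electronic energy above the reactant at its lowest located minimum at ωB97M-V/def2-TZVP//B3LYP-D3(BJ)/def2-SVP in the gas phase on the Z-alkene path, 24.6 kcal/mol, is lower than that on the E-alkene path, 29.0 kcal/mol. On the size of the gap, the blind forecast of 3.0 kcal/mol for the gap by which the Z-alkene path would lie below the other, both barriers taken in electronic energy above the reactant at its lowest located minimum at ωB97M-V/def2-TZVP//B3LYP-D3(BJ)/def2-SVP in the gas phase, came out 1.4 kcal/mol too small, which counts as a hit.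

I set the two barriers side by side. In the calculation, the barrier in electronic energy above the reactant at its lowest located minimum at ωB97M-V/def2-TZVP//B3LYP-D3(BJ)/def2-SVP in the gas phase of the E-alkene path lies 4.4 kcal/mol above that of the Z-alkene path. The Z-alkene path is favoured over the E-alkene path, of the paths computed.

With the barriers fixed, I go to the transition states and the bond that breaks. One convention for what comes next: the bond orders are of Wiberg's kind, in the IAO basis, at B3LYP-D3(BJ)/def2-SVP.

I take the Z-alkene path. Its saddle point has C7-C3 measuring 2.09 Å at the Z-alkene transition state. How far has that bond come? C7-C3 has made 56% of its change in bond order.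

Now the E-alkene path. Its saddle point has C7-C3 measuring 2.13 Å at the E-alkene transition state. Again I ask how far the bond has come. C7-C3 has made 58% of its change in bond order.

I compare the two saddle points directly. For the distance, C7-C3 at the E-alkene transition state, 2.13 Å, is longer than that bond at the Z-alkene transition state, 2.09 Å. For the bond order, the share of its change in bond order that C7-C3 has made at the Z-alkene transition state, 56%, and that at the E-alkene transition state, 58%, are about the same. As for the place along the path, the transition state is central in both paths.

Then I look at the two products. For the overall step, the reaction energy in electronic energy between the separate, relaxed molecules of the two sides at ωB97M-V/def2-TZVP//B3LYP-D3(BJ)/def2-SVP in the gas phase on the Z-alkene path, -2.3 kcal/mol, is higher than that on the E-alkene path, -5.9 kcal/mol.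

I end with one more pair of barriers. The barrier in electronic energy above the reactant at its lowest located minimum at B3LYP-D3(BJ)/def2-SVP in the gas phase on the E-alkene path, 25.1 kcal/mol, is higher than that on the Z-alkene path, 19.6 kcal/mol.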